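`c1coc([C:7]2=[CH:1][CH2:10][CH2:11][CH:6]=[CH:3]2)c1.N#C/[CH:5]=[CH:9]\C#N`

Cyano groups sit directly on both alkene carbons, one on C5 and one on C9, and a furan ring sits on C7 of the six-membered ring, in the reaction `c1coc([C:7]2=[CH:1][CH2:10][CH2:11][CH:6]=[CH:3]2)c1.N#C/[CH:5]=[CH:9]\C#N>>c1coc(-[c:7]2[cH:3][cH:6][cH:11][cH:10][cH:1]2)c1.N#C[CH2:5][CH2:9]C#N`. As drawn, from left to right, this step is a transfer of two hydrogens from a dihydroarene to an alkene, drawn as one step.

The dihydroarene, `[CH:6]1=[CH:3][C:7](c2ccco2)=[CH:1][CH2:10][CH2:11]1`, is a cyclohexadiene that carries a furan ring as its one substituent. Its ring runs through C7, C1, C10, C11, C6 and C3 and closes back onto C7. Double bonds are drawn at C7-C1 and C6-C3. C10 and C11 are the two saturated ring carbons, directly joined to each other, and each carries two hydrogens and no other substituent. C7 bears the furan through the furan carbon next to the ring oxygen and carries no hydrogen, while C1, C3 and C6 carry one hydrogen each.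

The alkene, `N#C/[CH:5]=[CH:9]\C#N`, is an open-chain dinitrile. Its C5 and C9 are joined by a double bond, each carries one hydrogen and one cyano group, and the two cyano groups stand cis as drawn.

H10 passes from C10 to C5: H10-C10 breaks and H10-C5 forms. H11 passes from C11 to C9: C11-H11 breaks and H11-C9 forms. C5-C9 drops to a single bond. In the ring, C10-C11, C10-C1 and C11-C6 gain double-bond character. The new arene, `[cH:11]1[cH:6][cH:3][c:7](-c2ccco2)[cH:1][cH:10]1`, has a benzene ring that bears the furan on C7, and the new dinitrile, `N#C[CH2:5][CH2:9]C#N`, has C5 and C9 as methylene carbons, each bearing a cyano group.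

The geometries come from B3LYP-D3(BJ)/def2-SVP; the barriers, electronic energies in the gas phase, count from the separated molecules. The barrier of this step: 17.7 kcal/mol at B3LYP-D3(BJ)/def2-SVP; 30.1 kcal/mol at ωB97M-V/def2-TZVP; the move, +12.4 kcal/mol. In its class, 32 steps computed alike, the same change comes to +11.4 kcal/mol in the median and to between +10.8 kcal/mol and +11.9 kcal/mol in eight of ten: this step lies over the upper end of that span. The barrier at B3LYP-D3(BJ)/def2-SVP with the class's median added came within 0.6 kcal/mol of the barrier at ωB97M-V/def2-TZVP in eight of ten or more of these steps: allow for as much on a next step of the class. On this step itself 17.7 kcal/mol with the median added gives 29.1 kcal/mol, 1.0 kcal/mol from the 30.1 kcal/mol at ωB97M-V/def2-TZVP: outside that allowance; without the median added the miss is 12.4 kcal/mol; this step is one of the 32 steps counted.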